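The problem as it is set: `Cc1[nH]n[n:2][cH:4]1>>CC1=[C+:4][NH:2][N-]N1`. How high is the barrier of this step, and where between the two sides does its saddle point stand? The convention for the answer: barriers are counted from the reactant as the data set optimised it; unless something else is named they are given in enthalpy, in the gas phase, at ωB97X-D3/def2-TZVP. The energies at ωB97X-D3/def2-TZVP are those of the data set of Grambow, Pattanaik and Green; the set checked that the motion of the imaginary mode fits the bonds that change and reports no path followed down from the saddle point; bond orders, charges and any energy named at B3LYP-D3(BJ)/def2-SVP are ours, on the data set's geometries.

I begin with the structures. The reactant `Cc1[cH:4][n:2]n[nH]1` is a five-membered ring with two carbons and three nitrogens. One ring carbon bears the methyl group. The other ring carbon is C4, and it bears H4. N2 is the ring neighbour of C4 and bears no hydrogen. In the product `CC1=[C+:4][NH:2][N-]N1` the former H4 stands on N2, C4 is drawn with a positive formal charge, and the nitrogen next to N2 is drawn with a negative one. So I count two bonds. C4-H4 breaks. N2-H4 forms. Nothing else is redrawn between atoms, and the product side is one molecule.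

What kind of transition state? C4 and N2 are bonded to each other, so with H4 the reacting atoms form a ring of three atoms.

Now the height. The forecaster reasoned that a hydrogen bridging two directly bonded atoms would have poor overlap with both at once. It reasoned that the ring's delocalisation would be largely disrupted at the saddle point. The forecaster thought the methyl group would help only marginally. A very costly shift was therefore expected. The calculation gives an 83.7 kcal/mol barrier in enthalpy at ωB97X-D3/def2-TZVP in the gas phase (above the reactant as the data set optimised it). On that height, the blind forecast of 73.0 kcal/mol for the barrier in enthalpy at ωB97X-D3/def2-TZVP in the gas phase (above the reactant as the data set optimised it) came out 10.7 kcal/mol too low.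

I want both sides of the hill. For the step as a whole the calculation gives a reaction energy of 40.7 kcal/mol in enthalpy at ωB97X-D3/def2-TZVP in the gas phase (between the two sides as the data set optimised them). For the way back it gives a reverse barrier of 43.0 kcal/mol in enthalpy at ωB97X-D3/def2-TZVP in the gas phase (above the product as the data set optimised it).

Next, where does H4 stand at the saddle point? The forecaster expected H4 to sit roughly in the middle between C4 and N2. It reasoned that the bond to carbon should be stretched somewhat more than the bond to nitrogen, since it held that the latter has the smaller equilibrium length. I need reference lengths. The calculation gives C4-H4 measuring 1.08 Å in the reactant as the data set optimised it, and it gives N2-H4 measuring 1.01 Å in the product as the data set optimised it. The saddle point itself shows N2-H4 at 1.17 Å and C4-H4 at 1.37 Å at the transition state. On the forming bond, the forecast of 1.32 Å for N2-H4 came out 0.15 Å too long, which counts as a hit. On the breaking bond, the forecast of 1.38 Å for C4-H4 came out 0.01 Å too long, which counts as a hit.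

Lengths are one gauge; bond orders are another. A word on terms: by bond order is meant the Wiberg bond order in the IAO basis, by charge the IAO charge, at B3LYP-D3(BJ)/def2-SVP on the data set's geometries. The saddle point has N2-H4 with a bond order of 0.49 at the transition state and C4-H4 with a bond order of 0.37. On how far each has come: N2-H4 stands at 56% of its change in bond order, and C4-H4 stands at 61% of its change in bond order. On the mean: the two forming and breaking bonds have made 58% of their change in bond order on average. That answers the second question: the saddle point is central.

What is H4 while it bridges? I look at charges. The calculation gives a charge of 0.15 e on H4 in the reactant as the data set optimised it and a charge of -0.12 e on C4. Beside these stand a charge of 0.31 e on H4 at the transition state and a charge of -0.31 e on C4.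

I commit.

Answer: a barrier of 83.7 kcal/mol in enthalpy at ωB97X-D3/def2-TZVP in the gas phase (above the reactant as the data set optimised it); a central transition state.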